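`[CH2:4]=[CH:2][CH:6]=[CH2:8].N#C/[CH:1]=[CH:7]/Cl`

The bonds change in a ring of six atoms: C1 and C7 of the alkene `N#C/[CH:1]=[CH:7]/Cl`, and C4, C2, C6 and C8 of the diene `[CH2:4]=[CH:2][CH:6]=[CH2:8]`. Reading the drawn structures, C4-C1 forms and C8-C7 forms, which closes the cyclohexene `N#C[C@@H:1]1[CH2:4][CH:2]=[CH:6][CH2:8][C@H:7]1Cl`. Within the diene, C4-C2 drops to a single bond and C6-C8 drops to a single bond, while C2-C6 rises to a double bond. In the alkene, C1-C7 drops to a single bond. C1 carries the cyano group and C7 carries the chlorine, and both keep these groups in the product. The transition state located for this step is the endo one.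

As somebody who wants to use this result, I have two plain questions. How high is the barrier? And is it one number, or does it depend on the method that evaluates the same saddle point?

A convention has to come in front of any energy: unless something else is named, an energy here is an electronic energy at ωB97M-V/def2-TZVP on geometries from B3LYP-D3(BJ)/def2-SVP in the gas phase, and a barrier is counted from the separated molecules. On that footing the cycloaddition has a barrier of 20.2 kcal/mol in electronic energy above the separated molecules at ωB97M-V/def2-TZVP//B3LYP-D3(BJ)/def2-SVP in the gas phase.

Now the geometries stay as they are and only the method for the energy is exchanged. Set side by side, with the saddle point and the minima on both sides kept as optimised at B3LYP-D3(BJ)/def2-SVP, the barrier in electronic energy above the separated molecules in the gas phase comes to 14.2 kcal/mol at B3LYP-D3(BJ)/def2-SVP, 23.4 kcal/mol at B3LYP/6-31G(d), 16.0 kcal/mol at M06-2X/6-31G(d), 19.7 kcal/mol at ωB97X-D/6-311+G(d,p) and 20.2 kcal/mol at ωB97M-V/def2-TZVP.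

Each of these values can also be read as a shift against the method that produced the geometries. For the first of the alternatives, going from B3LYP-D3(BJ)/def2-SVP to B3LYP/6-31G(d)//B3LYP-D3(BJ)/def2-SVP, in electronic energy in the gas phase, raises the barrier, counted from the separated molecules, by 9.1 kcal/mol. For the next one, going from B3LYP-D3(BJ)/def2-SVP to M06-2X/6-31G(d)//B3LYP-D3(BJ)/def2-SVP, in electronic energy in the gas phase, raises the barrier, counted from the separated molecules, by 1.7 kcal/mol. Finally, going from B3LYP-D3(BJ)/def2-SVP to ωB97X-D/6-311+G(d,p)//B3LYP-D3(BJ)/def2-SVP, in electronic energy in the gas phase, raises the barrier, counted from the separated molecules, by 5.5 kcal/mol.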